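Notes to self on a pair of vinyl shifts. The hydroxy member is `C=[CH:5][CH2:4]/[C:3](O)=[N:8]/C>>C=[CH:5][N:8](C)[C:3](O)=[CH2:4]`, the amino member is `C=[CH:5][CH2:4]/[C:3](N)=[N:8]/C>>C=[CH:5][N:8](C)[C:3](N)=[CH2:4]`. Reading the drawings: C3 is bonded to C4 and double-bonded to N8, and C3 also bears the group that varies, a hydroxy group in one reactant and an amino group in the other. N8 carries a methyl group. C4 is a methylene bonded to C5, and C5 is the inner carbon of a vinyl group.

Setting reactant beside product: C5-N8 forms and C4-C5 breaks. C4-C3 rises to a double bond, and C3-N8 drops to a single bond. The reacting atoms C3, C4, C5 and N8 make a ring of four atoms at the saddle point. The varied group sits on C3. That atom has no part in the forming bond or the breaking bond, but it is the neighbour of both C4 and N8 and belongs to both bonds that change order.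

What would one expect from the structures alone? The forecaster pictured the migrating vinyl group as taking on some extra electron density at the saddle point, and it reasoned that positive character would then gather on the three-atom unit around C3. The forecaster argued that an amino lone pair should spread such a charge more effectively than a hydroxy one, but this premise is mistaken: C3 is the middle atom of that allyl-type unit, so resonance does not carry the charge into a group there. The forecaster assumed that reactant and product would feel the two groups about alike, so that the supposed effect at the saddle point should remain uncancelled. It concluded that the amino member should have the lower barrier, and it guessed a margin for that.

Conventions before any number: energies are given in electronic energy at B3LYP-D3/TZVP in the gas phase, unless something else is named, and a barrier is counted from the reactant as the data set optimised it on its own. The energies are the RGD1 data set's own, at B3LYP-D3/TZVP; the set assigned each saddle point to its reaction with a trained classifier and reports no path followed from any of them at a DFT level; bond orders and charges are ours, at B3LYP-D3(BJ)/def2-SVP on the data set's geometries.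

On the two barriers: the blind forecast that the amino member would have the lower barrier holds: the barrier in electronic energy at B3LYP-D3/TZVP in the gas phase (above the reactant as the data set optimised it on its own) for the amino member, 67.1 kcal/mol, is lower than that for the hydroxy member, 73.9 kcal/mol. The calculation gives the difference directly: the barrier in electronic energy at B3LYP-D3/TZVP in the gas phase (above the reactant as the data set optimised it on its own) of the hydroxy member lies 6.8 kcal/mol above that of the amino member. On the size of the gap: the blind forecast of 3.0 kcal/mol for the gap by which the amino member would lie below the other, both barriers taken in electronic energy at B3LYP-D3/TZVP in the gas phase (above the reactant as the data set optimised it on its own), came out 3.8 kcal/mol too small.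

Now the two saddle points, side by side. For bond orders and charges, the charges are IAO charges and the bond orders are of Wiberg's kind, in the IAO basis, at B3LYP-D3(BJ)/def2-SVP on the data set's geometries. The group on C3 is next to both C4 and N8, and the two bonds to ask about are C5-N8 and C4-C5. For the hydroxy case, at the transition state of the hydroxy member, C4-C5 is less advanced than C5-N8. For the amino case, at the transition state of the amino member, C4-C5 is less advanced than C5-N8. On position, the transition state is central in both members. For the remaining descriptors the calculation finds that the two members are about the same in the mean share of their change in bond order that the two forming and breaking bonds have made, the charge on C5, the charge on C4, the charge on N8 and the synchronicity, all at the transition state.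

Finally the energy of the step itself: the reaction energy in electronic energy at B3LYP-D3/TZVP in the gas phase (between the molecules of the two sides, each as the data set optimised it on its own) for the amino member, 9.2 kcal/mol, and that for the hydroxy member, 9.2 kcal/mol, are about the same.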